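Two reactants are drawn, `CO/[CH:3]=[CH:6]/[O:5][CH2:4]/[CH:9]=[CH:8]\C` and `CC/[CH:3]=[CH:6]/[O:5][CH2:4]/[CH:9]=[CH:8]\C`, and they differ in one group. In both, O5 links C4, the methylene end of a chain with a double bond between C9 and C8, to C6, which shares a double bond with C3. C8 carries a methyl group. C3 carries the group that varies: a methoxy group in one member, an ethyl group in the other.

What happens to these atoms? C3-C8 forms and O5-C4 breaks, C6-O5 rises to a double bond, and C3-C6 drops to a single bond. C4-C9 rises to a double bond and C9-C8 drops to a single bond. Six reacting atoms, C3, C6, O5, C4, C9 and C8, form a ring at the transition state, in a boat shape. The varied group sits directly on an atom that gains a bond.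

What should that group do to the barrier? From the structures alone, a group on C3 with a lone pair would be expected to stabilise the forming centre there. The forecaster reasoned that the methoxy group would donate through conjugation, and that the ethyl group would offer only weak help. It expected some of the conjugation already present in the methoxy reactant to be lost on the way up, and it thought that this would partly offset the gain. The forecaster concluded that the donation should outweigh that loss. It guessed that the methoxy member would have the lower barrier, and it guessed a size for the gap.

The level is ωB97M-V/def2-TZVP//B3LYP-D3(BJ)/def2-SVP in the gas phase and the energies are given in electronic energy, unless something else is named; a barrier is counted from the reactant at its lowest located minimum. The blind forecast that the methoxy member would have the lower barrier holds: the barrier in electronic energy above the reactant at its lowest located minimum at ωB97M-V/def2-TZVP//B3LYP-D3(BJ)/def2-SVP in the gas phase for the methoxy member, 35.5 kcal/mol, is lower than that for the ethyl member, 37.5 kcal/mol. On the size of the gap, the blind forecast of 1.5 kcal/mol for the gap by which the methoxy member would lie below the other, both barriers taken in electronic energy above the reactant at its lowest located minimum at ωB97M-V/def2-TZVP//B3LYP-D3(BJ)/def2-SVP in the gas phase, came out 0.5 kcal/mol too small, which counts as a hit.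

Set side by side in the calculation, the barrier in electronic energy above the reactant at its lowest located minimum at ωB97M-V/def2-TZVP//B3LYP-D3(BJ)/def2-SVP in the gas phase of the ethyl member lies 2.0 kcal/mol above that of the methoxy member. With the geometries' own functional, the barrier in electronic energy above the reactant at its lowest located minimum at B3LYP-D3(BJ)/def2-SVP in the gas phase for the methoxy member, 27.5 kcal/mol, is lower than that for the ethyl member, 31.1 kcal/mol.

What do the two transition states look like? Charges are IAO charges and bond orders are Wiberg bond orders in the IAO basis, at B3LYP-D3(BJ)/def2-SVP. The group sits on C3, and the bond that forms there is the one to ask about. C3-C8 at the transition state of the methoxy member, 2.55 Å, is longer than that bond at the transition state of the ethyl member, 2.49 Å. The other bond in question is the one that breaks, O5-C4. O5-C4 at the transition state of the ethyl member, 2.02 Å, is shorter than that bond at the transition state of the methoxy member, 2.09 Å.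

How do the two bonds stand within each member? O5-C4 is further along than C3-C8 at the transition state of the methoxy member, and O5-C4 is further along than C3-C8 at the transition state of the ethyl member. Along the reaction path, the transition state is central in both members.

Where does the charge sit? On the atom bearing the varied group, the charge on C3 at the transition state of the methoxy member, 0.02 e, is more positive than that at the transition state of the ethyl member, -0.18 e. On the ring oxygen, the charge on O5 at the transition state of the methoxy member, -0.43 e, and that at the transition state of the ethyl member, -0.43 e, are about the same. At the methylene end, the charge on C4 at the transition state of the ethyl member, -0.14 e, is more positive than that at the transition state of the methoxy member, -0.17 e.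

Where does each step end? Both products are aldehydes, `C=C[C@H](C)[C@H](C=O)OC` and `C=C[C@H](C)[C@H](C=O)CC`. For the step as a whole, the reaction energy in electronic energy between the separate, relaxed molecules of the two sides at ωB97M-V/def2-TZVP//B3LYP-D3(BJ)/def2-SVP in the gas phase for the methoxy member, -19.0 kcal/mol, is lower than that for the ethyl member, -16.2 kcal/mol.

And the O5-C4 distance at the transition state: does it go along with the barrier?

In this pair the lower barrier in electronic energy above the reactant at its lowest located minimum at ωB97M-V/def2-TZVP//B3LYP-D3(BJ)/def2-SVP in the gas phase goes with the longer O5-C4 distance at the transition state.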